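`[Pd:1]([Br:5])(<-[P:2](c1ccccc1-c1c(OC)cccc1OC)(C1CCCCC1)C1CCCCC1)[C@H:4]([CH2:6]c1ncc(CSc2oc(-c3ccc(cc3)F)nn2)cc1)C(OC)=O`

The ester on C4 stays put. The pyridine ring on C6 stays too, with its sulfur link out to the oxadiazole and the fluorophenyl ring. P2 and Br5 stay on the metal. Only the middle of the picture moves, and I look there. Here is the step: `[Pd:1]([Br:5])(<-[P:2](c1ccccc1-c1c(OC)cccc1OC)(C1CCCCC1)C1CCCCC1)[C@H:4]([CH2:6]c1ncc(CSc2oc(-c3ccc(cc3)F)nn2)cc1)C(OC)=O>>[PdH:1]<-1(<-[P:2](C2CCCCC2)(c2c(-c3c(OC)cccc3OC)cccc2)C2CCCCC2)([Br:5])<-[CH:4](=[CH:6]1c1ncc(cc1)CSc1oc(nn1)-c1ccc(F)cc1)C(OC)=O`

The step is the loss of a beta hydrogen from a palladium alkyl to the metal. I take stock of the metal now. At the start Pd1 carries a dimethoxybiphenylyl dicyclohexylphosphine and bromide. Though it is not drawn, at the start H6 and C6 are already held by Pd1, an agostic contact. As drawn, Pd1-H6 forms, and C6-H6 breaks; C6 joins Pd1 as part of the bound alkene. I want numbers for all this. Both energies and geometries stem from OrbMol v2, which is a neural network potential.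

The forecaster had the kind of step, the drawing and a short note on the start, and no number. Seeing H6 already leaning on the metal, the forecaster judged that much of the cost of rotating and opening a site had been paid, leaving a short transfer from C6 to Pd1 and a small barrier. The large biphenylyl phosphine, the forecaster reasoned, kept the metal low-coordinate and favoured this compact shape. With C4 opposite P2, H6 was expected to arrive opposite the bromide, a comfortable seat for a hydride, away from the spot facing the strongly donating phosphine. The ester on C4 was thought to strengthen the metal-carbon bond and work against leaving for the alkene, while the electron-poor alkene, conjugated with the pyridyl ring, was thought to accept back-donation well from the electron-rich metal. The forecaster therefore settled on a slightly uphill step, an agostic alkyl turning into a hydride alkene complex of similar energy. The saddle was placed late, near the hydride, with Pd1-H6 almost formed and C6-H6 well stretched.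

Now the calculation. OrbMol v2 aims to copy ωB97M-V/def2-TZVPD, and a small network taught at this level on like steps corrected its electronic energies. Zero-point energy is not part of the electronic energies, while a hydrogen moves in this step. The scale is gas-phase electronic energy, from the starting form. I find a climb of 3.7 kcal/mol to the saddle point. The path was traced from one starting conformer. The forecast of 6.0 kcal/mol for the barrier lay 2.3 kcal/mol too high. The step ends 1.1 kcal/mol above its start. The guess of 3.0 kcal/mol for the end minus the start was 1.9 kcal/mol too high. One barrier of the step, forward or back, is near the error of the method.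

I follow the moving atom now. C6-H6 runs from 1.19 Å in the first minimum to 1.67 Å at the transition state. For C6-H6 at the saddle the guess came to 1.50 Å, 0.17 Å too short. Pd1-H6 goes from 1.55 Å in the transition structure to 1.53 Å in the second minimum. For Pd1-H6 in the transition structure the forecast came to 1.60 Å, 0.05 Å too long. Then I turn to the carbons on the metal. Pd1-C6 is 2.29 Å in the first minimum and 2.23 Å at the transition state. At the transition state Pd1-C4 reads 2.15 Å; it is 2.04 Å in the first minimum and 2.29 Å in the second minimum. C4-C6 is 1.48 Å in the first minimum, 1.40 Å in the transition structure and 1.36 Å in the second minimum. After that come the ligands that stay. Pd1-P2 is 2.39 Å in the first minimum, 2.32 Å in the transition structure and 2.25 Å in the second minimum. Pd1-Br5 passes from 2.45 Å through 2.50 Å in the transition structure to 2.54 Å. I end on the shape. At the end the two groups on the bound alkene stand on one side of the double bond. At the start C4 stands across Pd1 from P2, at the end the former H6 from Br5; forms with the ligands rearranged were not computed.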